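Which bonds change, and between which atoms, when formic acid meets dicyclopropylcarbodiimide? In the reaction as drawn, `C1CC1N=[C:5]=[N:4]C1CC1.[O:7]=[CH:2][OH:6]>>C1CC1/N=[C:5](/[NH:4]C1CC1)[O:7][CH:2]=[O:6]`, a cyclopropyl group sits on N4 and a second one on the other nitrogen, and C5 stands between these two nitrogens with a double bond to each. As drawn, from left to right, this step is an addition of a carboxylic acid to a carbodiimide over a ring of six, giving the O-acylisourea. C5 carries neither hydrogen nor carbon in the carbodiimide. Formic acid has a hydrogen on C2, the carbonyl oxygen O7 with a double bond to C2, and the hydroxyl oxygen O6 holding H6. H6 passes from O6 to N4: O6-H6 breaks and N4-H6 forms. O7 attacks the central carbon, and C5-O7 forms. N4-C5 drops to a single bond. At the acid carbon, C2-O6 rises to a double bond and O7-C2 drops to a single bond, leaving O7 as the link between C2 and C5. In the product, C5 has three neighbours, all heteroatoms: O7, N4 with its cyclopropyl group and the former H6, and the doubly bonded nitrogen with its cyclopropyl group.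

A barrier is counted from the separated molecules; nothing was optimised in a solvent model: the gas-phase geometries are kept, and the energy in such a model is computed on them as they are; the level is B3LYP-D3(BJ)/def2-SVP throughout, and the kind of energy is electronic. From a conductor-like polarizable continuum model of acetonitrile to the SMD (solvation model based on density) continuum model of acetonitrile this step's barrier goes from 3.1 kcal/mol to 4.8 kcal/mol, and the shift is +1.7 kcal/mol. With 69 steps of this class counted, eight of ten shifts lie from +0.5 kcal/mol to +1.2 kcal/mol, around a median of +0.8 kcal/mol; this step is not one of the counted; it lies above that span. When a further step of the class is taken up, add 0.8 kcal/mol to its barrier in the conductor-like model of acetonitrile to estimate the one in the SMD model of acetonitrile, in most cases within 0.4 kcal/mol, the farthest that the span runs from its median; no error of a continuum model is in that margin, only the spread of the shift. On the present step 3.1 kcal/mol plus 0.8 kcal/mol comes out at 3.9 kcal/mol, while the SMD model of acetonitrile gives 4.8 kcal/mol, so that 0.9 kcal/mol lies between the two, outside the margin; without the 0.8 kcal/mol of the rule the gap is 1.7 kcal/mol.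

How often such an estimate holds was counted on some computed cases of the class; for further cases it may hold less often.

For steps of this kind the more reliable ωB97M-V/def2-TZVP puts the gas-phase barrier about 6 kcal/mol higher than B3LYP-D3(BJ)/def2-SVP does.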